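`CCC(=O)[C@:7]1(CC)[CH2:2][C:4](=O)[O:9]1`

As drawn, C7 of `CCC(=O)[C@:7]1(CC)[CH2:2][C:4](=O)[O:9]1` bears an ethyl group and a propanoyl group, and the ketone carbonyl of that propanoyl group is attached directly to C7. C7 carries no hydrogen and is the one stereocentre of the molecule. C2 is a methylene carbon, with two hydrogens and no other group on it. C4 is the carbonyl carbon of the lactone: it bears a carbonyl oxygen and has C2 and O9 as its other two neighbours. O9 is the ring oxygen, bonded to C4 and C7 and carrying no group of its own. The whole step is `CCC(=O)[C@:7]1(CC)[CH2:2][C:4](=O)[O:9]1>>CCC(=O)[C:7](CC)=[CH2:2].O=[C:4]=[O:9]`, and its two products are `C=C(CC)C(=O)CC` and `O=C=O`.

The step drawn here, read from left to right, is a loss of carbon dioxide from a beta-lactone ([2+2] cycloreversion to an alkene).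

The ring of the reactant has four members, and a walk round it passes through C7, C2, C4 and O9 and returns to C7. Two bonds break, C2-C4 and C7-O9, and these two stand opposite each other in that ring. The other two ring bonds stay in place, so no pair of atoms that was unbonded in the reactant becomes bonded in the products. C2-C7 rises to a double bond. O9-C4 rises to a double bond as well. The four ring atoms thus separate into two pairs. C2 and C7 stay in the organic product, where C2 is the methylene end of an alkene and C7 is the alkene carbon that bears the ethyl group and the propanoyl group. C4 and O9 go off in carbon dioxide, whose second oxygen is the former carbonyl oxygen of the lactone. The stereocentre at C7 is gone in the product, which is drawn with no stereo mark. No bond inside the ethyl group or the propanoyl group changes, and the ketone stands on both sides of the arrow. No atom on either side carries a formal charge, and every atom of the reactant is found again in the two products.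

Energies are electronic, at B3LYP-D3(BJ)/def2-SVP in the gas phase, counted from the minimum at the reactant end of the path; how far a bond has come means the share made of its change in Wiberg bond order between the path's two ends. The barrier comes to 34.7 kcal/mol, the reaction energy to -13.7 kcal/mol. At the saddle point C2-C4 measures 1.76 Å (bond order 0.58) and C7-O9 measures 2.21 Å (bond order 0.16). The 142 steps of its class, computed alike, have a median of 59% for how far the two breaking bonds have come at the saddle point, and eight of ten lie between 57% and 60%; here it is 60% on the mean: this step lies at the upper edge of that span, within a point of its end. Up to a reaction energy of -14.7 kcal/mol, their median, these steps make up the more downhill half, with saddle points at a median of 59%; the other half at 59%: within a point of each other: in this class the two halves do not part; this step is of the less downhill half. From class to class: of the 87 classes computed alike, the third whose median reaction energies are the most downhill (-107.9 kcal/mol to -31.5 kcal/mol) has its classes' saddle points at a median of 27%, the middle third 39%, the third at the uphill end (-9.5 kcal/mol to +39.7 kcal/mol) 51%; this step's class, at -14.7 kcal/mol, is of the middle third; for related steps textbooks know this direction, the more downhill the earlier the saddle point, as the Hammond postulate. Over the steps of this step's class the bond in C2-C4's place is the further along at the saddle point in 0 of every 100, the one in C7-O9's place in 98; in 2 the two are level or no call can be made; in this step C7-O9 is the further along. Eight of ten or more of the steps of this step's class keep within 2 points of its median; allow for as much on a next step of the class.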